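How far apart do two kinds of calculation put the barrier of `C[C:8](=[O:9])/[C:2](N)=[C:4](\C)N>>C[C@@:8]12[O:9][C@:2]1(N)[C@@:4]2(C)N`, and what do I allow for on a next step like it?

Sorted by what happens to the bonds, this step stands with steps that start from one molecule, from a public data set, recomputed alike, in which likewise a carbon-carbon bond forms, a carbon-oxygen bond forms, a carbon-carbon double bond becomes a single bond and a carbon-oxygen double bond becomes a single bond. The sorting looks at the changing bonds and at which of them share an atom, at nothing beyond in the molecule; the members hold up to 9 non-hydrogen atoms.

The bonds to make here are C8-C4 and C2-O9. C2-C4 drops to a single bond, and C8-O9 drops to a single bond. The reactant is an open chain of five carbons whose two end carbons are methyl groups. C8 is its carbonyl carbon, double-bonded to O9 and bearing one of those methyl groups. Next to it stands C2, which bears an amino group and is double-bonded to C4. C4 bears the other methyl group and a second amino group. At the saddle point the reacting atoms C2, C4, C8 and O9 form a ring of four atoms. New in the product are two three-membered rings: an all-carbon ring of C2, C4 and C8, and a ring of C2, C8 and O9, with C2 and C8 belonging to both. O9 is now a ring oxygen, singly bonded to C2 and C8. Outside the rings, C8 bears a methyl group, C2 an amino group, and C4 a methyl group and an amino group.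

Geometries from B3LYP-D3(BJ)/def2-SVP; on them electronic energies in the gas phase, barriers from the minimum at the reactant end of the path. At B3LYP-D3(BJ)/def2-SVP this step's barrier is 82.9 kcal/mol, at ωB97M-V/def2-TZVP 80.9 kcal/mol: a move by -2.0 kcal/mol. For that change the class's median is -2.7 kcal/mol over 118 steps computed alike; eight of ten lie between -4.7 kcal/mol and -1.2 kcal/mol; this step lies inside that span. For a next step computed alike expect the barrier at ωB97M-V/def2-TZVP within 2.0 kcal/mol of its barrier at B3LYP-D3(BJ)/def2-SVP plus the class's median: the sum lay that near in eight of ten or more of the steps counted. Left as it stands, this step's 82.9 kcal/mol at B3LYP-D3(BJ)/def2-SVP lies 2.0 kcal/mol from its barrier at ωB97M-V/def2-TZVP; with the median added the sum reads 80.2 kcal/mol and misses by 0.7 kcal/mol: within the allowance. The 118 steps counted include this step.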